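The forecaster could see two drawn molecules, the list of bonds that change, and the ring they end up in. It saw no energy, no distance and no optimised geometry. The reaction as drawn is `CC[CH:7]=[N+:2]=[N-:4].CN(C)[CH:8]=[CH2:9]>>CC[C@@H:7]1[N:2]=[N:4][CH2:9][C@H:8]1N(C)C`, and partner A is `CC[CH:7]=[N+:2]=[N-:4]`, which bears N2, N4 and C7, and partner B is `[CH2:9]=[CH:8]N(C)C`, which bears C8 and C9. On the drawing C7-C8 forms and N4-C9 forms, and the product `CC[C@@H:7]1[N:2]=[N:4][CH2:9][C@H:8]1N(C)C` holds a ring of five atoms with two nitrogens side by side. The ethyl group stands on C7 and the dimethylamino group on C8.

From these structures the forecaster reasoned that the dimethylamino group would push electron density onto C9. It thought that N4 would be the end of the other molecule that accepts that density. The forecaster expected the nitrogen-carbon contact to be the tighter of the two new bonds at the top of the climb. The forecaster thought that the carbon-carbon contact would join two carbons with little pull on each other. It also reasoned that the ethyl and dimethylamino groups would hold that contact open. On the position of the transition state, the forecaster judged that a tight nitrogen-carbon contact set against an open carbon-carbon one should make it central. The forecaster expected the climb from the preorganised pair to be an easy one by the standards of ring closures.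

Now to the optimised saddle point, where the reacting atoms form a ring of five atoms and the vibrational analysis has a single imaginary frequency of 470i cm-1. The carbon-carbon contact comes first here: the geometry has C7-C8 measuring 2.19 Å at the transition state. The forecast of 2.55 Å for C7-C8 is 0.36 Å longer than the calculated value. For the other contact the same structure shows N4-C9 measuring 2.26 Å. On that distance, the forecast of 2.12 Å for N4-C9 is 0.14 Å shorter than the calculated value and counts as a hit. But the guess that the nitrogen-carbon contact would be the tighter of the two does not hold, as C7-C8 is slightly shorter. As for the motion across the top, C7-C8 makes up 54% of the stretching of the two forming bonds in the imaginary mode.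

How far have the bonds come? To settle the terms, charges are IAO charges and bond orders are Wiberg bond orders in the IAO basis, at B3LYP-D3(BJ)/def2-SVP. Counted that way, the bond order of C7-C8 at the transition state, 0.37, and that of N4-C9, 0.33, are about the same. Expressed as progress, on average the two forming bonds stand at 36% of their change in bond order at the transition state. Regarding where the saddle point lies along the path: the blind forecast that the transition state would be central does not hold: this is an early transition state. Between the two molecules the flow of charge is as follows: partner A has given up 0.05 e of charge at the transition state.

The frontier orbitals say which pairing is open to the two molecules: the gap from the HOMO of partner B to the LUMO of partner A at B3LYP-D3(BJ)/def2-SVP, 4.0 eV, is smaller than the gap from the HOMO of partner A to the LUMO of partner B at B3LYP-D3(BJ)/def2-SVP, 6.8 eV.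

What does it cost to reach this geometry? A word on conventions: what follows is electronic energy at ωB97M-V/def2-TZVP on geometries from B3LYP-D3(BJ)/def2-SVP in the gas phase wherever nothing else is named, with each barrier counted from the complex of the two partners. Splitting the climb into its parts, the 21.6 kcal/mol of electronic energy to distort partner A, the 10.0 kcal/mol of electronic energy to distort partner B and the electronic interaction energy of -14.0 kcal/mol between them add up to the barrier of 17.6 kcal/mol in electronic energy above the separated molecules at B3LYP-D3(BJ)/def2-SVP in the gas phase. In a model of a polar medium, going from the gas phase to the SMD (solvation model based on density) continuum model of acetonitrile at B3LYP-D3(BJ)/def2-SVP, in electronic energy, raises the barrier, counted from the separated molecules, by 1.2 kcal/mol. The ring closure itself ends with a reaction energy in electronic energy between the minima at the two ends of the path at ωB97M-V/def2-TZVP//B3LYP-D3(BJ)/def2-SVP in the gas phase that comes to -31.2 kcal/mol. The height of the climb itself is what remains, and the computed path has a barrier in electronic energy above the complex of the two partners at ωB97M-V/def2-TZVP//B3LYP-D3(BJ)/def2-SVP in the gas phase that comes to 24.6 kcal/mol. Set against this number, the blind forecast of 13.0 kcal/mol for the barrier in electronic energy above the complex of the two partners at ωB97M-V/def2-TZVP//B3LYP-D3(BJ)/def2-SVP in the gas phase lies 11.6 kcal/mol under the calculated value.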